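`c1c(ccc2[n:3]cc(/C=C/C(O)=O)c(C3CC3)c21)OC(C)C.c1cc(ccc1F)[CH2:1][Br:9]`

Two bonds carry this step, N3-C1 and C1-Br9, in the reaction `c1c(ccc2[n:3]cc(/C=C/C(O)=O)c(C3CC3)c21)OC(C)C.c1cc(ccc1F)[CH2:1][Br:9]>>c1(cc2c(c(c[n+:3]([CH2:1]c3ccc(F)cc3)c2cc1)/C=C/C(=O)O)C1CC1)OC(C)C.[Br-:9]`. N3-C1 forms and C1-Br9 breaks. The change drawn is a substitution of halide by a pyridine-type ring nitrogen.

In the substrate, N3 is the ring nitrogen, bonded to two ring carbons and carrying no substituent. In the fluorobenzyl bromide, C1 is the methylene carbon, bonded to the fluorinated ring and to Br9. In the product, N3 carries C1 and a formal positive charge, and Br9 stands alone as bromide. The isopropyl ether, the cyclopropyl ring and the carboxylic acid side chain appear unchanged on both sides.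

How high is the barrier for this step? Which kind of energy is that number given in, and from where is it counted? One saddle point can carry several correct barriers, and I want to know which one I am reading.

For the numbers below, numbers mean gas-phase electronic energy, measured from the separate molecules, if nothing else is said. The structures and energies were taken from OrbMol v2, which is a neural network potential. On that count, the step carries a 22.4 kcal/mol barrier, in electronic energy, above the separate molecules. One starting conformer underlies the barrier.

Now the kind of energy. The treatment of low modes after Grimme gives each vibration an entropy between that of a harmonic oscillator and that of a free rotor, closer to the rotor the softer the vibration, and it leaves zero-point energy and enthalpy harmonic. Free energy (low modes treated after Grimme, at 298 K and 1 atm) instead of electronic energy raises the barrier from the separate molecules by 15.0 kcal/mol. The step then carries a 37.4 kcal/mol barrier, in free energy, above the separated molecules.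

From where else can the barrier be counted, and how far apart do the two counts lie? Back in electronic energy, the same saddle point carries a 29.3 kcal/mol barrier, in electronic energy, above the partners' complex. The electronic barrier is 6.9 kcal/mol higher from the two partners' complex than from the separated molecules. In free energy, the same saddle point carries a 30.9 kcal/mol barrier, in free energy, above the partners' complex. The potential approximates ωB97M-V/def2-TZVPD.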